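What happens to the barrier of this ketene and alkyne step between two kinds of calculation, and what do I allow for on a next step of the same class?

Let us start from what the drawing shows: `O=[C:4]=[CH2:8].CC[C:5]#[C:7]N(C)C(C)=O>>CC[C:5]1=[C:7](N(C)C(C)=O)[C:4](=O)[CH2:8]1`. As drawn, from left to right, this step is a [2+2] cycloaddition of a ketene with an alkyne to a cyclobutenone.

Take the partners one at a time. The ketene `O=[C:4]=[CH2:8]` carries nothing but hydrogens: C4 is the central carbon, double-bonded to C8 on one side and to oxygen on the other, and C8 is a methylene end with two hydrogens. The alkyne `CC[C:5]#[C:7]N(C)C(C)=O` has two different ends. C5 carries an ethyl group. C7 carries a nitrogen, and that nitrogen bears a methyl group and an acetyl group, which places an amide nitrogen directly on the triple bond. The ethyl group and the acetyl group stand outside the reaction: none of their bonds changes.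

Now the bonds. Two new bonds form, each between a carbon of the ketene and a carbon of the alkyne. C8-C5 joins the methylene end to the carbon with the ethyl group, and C4-C7 joins the central ketene carbon to the carbon with the nitrogen. C8-C4 drops to a single bond. C7-C5 changes from a triple bond to a double bond. The carbon-oxygen double bond on C4 stays as drawn.

The product `CC[C:5]1=[C:7](N(C)C(C)=O)[C:4](=O)[CH2:8]1` holds a new ring of four carbons: the ketone carbon C4 is joined to the methylene C8, and the double bond between C5 and C7 carries the ethyl group and the amide nitrogen.

Both barriers are electronic energies in the gas phase, counted from the separated molecules, on geometries from B3LYP-D3(BJ)/def2-SVP. Between B3LYP/def2-SVP and B3LYP-D3(BJ)/def2-SVP this step's barrier moves by -8.0 kcal/mol: from 27.9 kcal/mol to 19.9 kcal/mol. For that change the class's median is -6.3 kcal/mol over 70 steps computed alike; eight of ten lie between -8.0 kcal/mol and -4.7 kcal/mol; this step lies at the lower edge of that span. What to allow for on a next step of this class computed alike: 1.7 kcal/mol around the barrier at B3LYP/def2-SVP with the class's median added, as in eight of ten or more of these steps. On this step itself 27.9 kcal/mol with the median added gives 21.6 kcal/mol, 1.7 kcal/mol from the 19.9 kcal/mol at B3LYP-D3(BJ)/def2-SVP: within that allowance; without the median added the miss is 8.0 kcal/mol; this step is itself among the 70 steps counted.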